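How high is the barrier for splitting the four-membered ring of `O=[C:7]1[O:8][CH2:3][C@H:9]1OC(F)(F)F` into `O=C=COC(F)(F)F` and `C=O`, and how far does that number differ from level to level?

Two bonds have to break, C9-C3 and O8-C7, and the drawn structures show no new bond between atoms that were apart. C9-C7 rises to a double bond, and C3-O8 rises to a double bond. The ring of the reactant holds four atoms, C7, O8, C3 and C9, and the two breaking bonds lie opposite each other in it. C7 is the carbonyl carbon and C9 bears the trifluoromethoxy group, and these two atoms end up in `O=C=COC(F)(F)F`. C3 and O8 leave as `C=O`.

The saddle point of this step and the minima on both sides were optimised at B3LYP-D3(BJ)/def2-SVP, and each other level here is a single point on those geometries. What does the climb cost at the geometry's own level, and what do the single points give? What follows is electronic energy at B3LYP-D3(BJ)/def2-SVP in the gas phase wherever nothing else is named, with each barrier counted from the reactant at its lowest located minimum. The calculation arrives at a barrier in electronic energy above the reactant at its lowest located minimum at B3LYP-D3(BJ)/def2-SVP in the gas phase that comes to 54.3 kcal/mol. A single point that exchanges the basis set yields a barrier in electronic energy above the reactant at its lowest located minimum at B3LYP-D3(BJ)/6-31G(d)//B3LYP-D3(BJ)/def2-SVP in the gas phase that comes to 54.4 kcal/mol. Another single point keeps the basis set of the geometry's level, replaces its functional and comes out with a barrier in electronic energy above the reactant at its lowest located minimum at PBE0-D3(BJ)/def2-SVP//B3LYP-D3(BJ)/def2-SVP in the gas phase that comes to 60.9 kcal/mol.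

Now the two products, each relaxed on its own, against the reactant. The geometry's own level gives a reaction energy of 43.3 kcal/mol in electronic energy between the separate, relaxed molecules of the two sides at B3LYP-D3(BJ)/def2-SVP in the gas phase. The single point with the exchanged basis set carries a reaction energy of 44.6 kcal/mol in electronic energy between the separate, relaxed molecules of the two sides at B3LYP-D3(BJ)/6-31G(d)//B3LYP-D3(BJ)/def2-SVP in the gas phase. The single point with the replaced functional carries a reaction energy of 51.6 kcal/mol in electronic energy between the separate, relaxed molecules of the two sides at PBE0-D3(BJ)/def2-SVP//B3LYP-D3(BJ)/def2-SVP in the gas phase.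

What separates each single point from the geometry's own level at the barrier? For the exchanged basis set, set against B3LYP-D3(BJ)/def2-SVP, B3LYP-D3(BJ)/6-31G(d)//B3LYP-D3(BJ)/def2-SVP moves the barrier, counted from the reactant at its lowest located minimum, by 0.1 kcal/mol, which counts as about the same, both in electronic energy in the gas phase. For the replaced functional, set against B3LYP-D3(BJ)/def2-SVP, PBE0-D3(BJ)/def2-SVP//B3LYP-D3(BJ)/def2-SVP raises the barrier, counted from the reactant at its lowest located minimum, by 6.7 kcal/mol, both in electronic energy in the gas phase.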